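`C1(C[N:5](C[C@H](O)COc2c3c([nH]cc3)ccc2)C(C)(C)C)CCCC1.[Br:6][CH2:3]C=C`

Two bonds are at stake, N5-C3 and C3-Br6, in this reaction: `C1(C[N:5](C[C@H](O)COc2c3c([nH]cc3)ccc2)C(C)(C)C)CCCC1.[Br:6][CH2:3]C=C>>C=C[CH2:3][N@+:5](CC1CCCC1)(C[C@H](O)COc1cccc2[nH]ccc12)C(C)(C)C.[Br-:6]`. N5-C3 forms and C3-Br6 breaks. In kind, the step is a substitution of halide by a tertiary amine. In the reactants, N5 of the substrate carries three carbon groups: a tert-butyl group, a cyclopentylmethyl group and the chain with the hydroxyl group. C3 of the allyl bromide carries Br6. In the products, N5 carries four carbon groups and a formal positive charge, and Br6 stands alone as bromide with a formal negative charge.

Now, what do you quote as the barrier of this step? Which kind of energy do you take? From which zero do you count? The saddle point has several numbers, all of them correct, and we go through them in turn. Let us fix a convention: the zero is the separated molecules, with gas-phase electronic energy, where nothing else is named. The source of energies and structures is OrbMol v2 (a neural network potential).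

Begin with the bare electronic energy. For this step you have a barrier of 22.8 kcal/mol, in electronic energy, above the separate molecules. What comes next is free energy, with the low modes treated after Grimme. What does that treatment do? It counts each vibration as something between an oscillator and a free rotor, and the softer the vibration, the closer to the rotor. How far does this move your number? The barrier from the isolated molecules climbs by 17.0 kcal/mol when free energy (1 atm, 298 K, low modes treated after Grimme) replaces electronic energy. For the step you now read a barrier of 39.8 kcal/mol, in free energy, above the isolated molecules. One initial conformer stands behind the barrier.

Now the zero. You have two partners here, and you can count from the separated molecules or from the pair that they form. How far apart do those two zeros lie? From the complex of both partners the electronic barrier is 8.3 kcal/mol higher than from the isolated molecules. On that second count this step has a barrier of 31.1 kcal/mol, in electronic energy, above the complex of both partners. Go back to free energy on the same count and you read a barrier of 34.1 kcal/mol, in free energy, above the complex of the two partners. The potential aims to copy ωB97M-V with def2-TZVPD.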